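At the reactant end of the path stands a bridged bicycle with fluorine on one of its alkene carbons, and the reaction as drawn is `O=[C:7]1[C@H:6]2[CH:10]=[C:2](F)[C@@H:9]([O:1]1)[CH:11]=[CH:8]2>>O=[C:7]=[O:1].F[c:2]1[cH:10][cH:6][cH:8][cH:11][cH:9]1`. The step drawn here, read from left to right, is a retro-Diels-Alder loss of carbon dioxide from the bicyclic adduct of a 2-pyrone and an alkyne.

The two bridgeheads of the reactant are C6 and C9, and each carries one hydrogen. Three bridges run between them. One is C10 and C2, joined by the double bond C10-C2, with the fluorine on C2, the neighbour of C9. Another is C8 and C11, joined by the double bond C8-C11, with C8 on C6 and C11 on C9. The third is C7 and O1: C7 sits on C6 and carries the carbonyl oxygen, and O1 sits on C9.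

Two bonds break, C6-C7 and C9-O1, one at each bridgehead. The bridge of C7 and O1 leaves as carbon dioxide, and O1-C7 rises to a double bond. In the reactant, C7 has three neighbours: C6, O1 and the carbonyl oxygen; in carbon dioxide it has the two oxygens. The ring through C6, C10, C2, C9, C11 and C8 stays as the benzene ring of fluorobenzene, with the fluorine still on C2. Each of the carbons C6 and C9 keeps its one hydrogen there.

Energies and bond orders now come in. The level is B3LYP-D3(BJ)/def2-SVP in the gas phase and the energies are given in electronic energy, unless something else is named; a barrier is counted from the minimum at the reactant end of the path. Bond orders are Wiberg bond orders in the IAO basis and charges are IAO charges.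

Where does the transition state lie in the stretch in which C6-C7 and C9-O1 change? The transition state comes at 34% of the stretch of the path in which the bonds change. The bonds to look at there are C6-C7 and C9-O1: 34% into the stretch of the path in which the bonds change, the electronic energy at B3LYP-D3(BJ)/def2-SVP in the gas phase stands at 15.0 kcal/mol above the minimum at the reactant end of the path; C6-C7 is 1.74 Å long (bond order 0.66), C9-O1 is 1.91 Å long (0.47).

What share of their change in bond order have the two breaking bonds made at that point? The two breaking bonds have made 38% of their change in bond order at the transition state, on average: by that measure (under 40% early, over 60% late) it is early; where it lies on the way, in per cent of the stretch, is another measure.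

How high is the barrier to that point? The calculation finds a barrier in electronic energy above the minimum at the reactant end of the path at B3LYP-D3(BJ)/def2-SVP in the gas phase that comes to 15.0 kcal/mol. Beside it stands a barrier in electronic energy above the minimum at the reactant end of the path at ωB97M-V/def2-TZVP//B3LYP-D3(BJ)/def2-SVP in the gas phase that comes to 19.8 kcal/mol.

The path has a single stage.

Then C6-C7 and C9-O1 once more: 96% into the stretch of the path in which the bonds change, the electronic energy at B3LYP-D3(BJ)/def2-SVP in the gas phase stands at 27.3 kcal/mol below the minimum at the reactant end of the path; C6-C7 is 2.34 Å long (bond order 0.09), C9-O1 is 2.36 Å long (0.02). At 96% of that stretch the path is not yet at its end: the energy there lies 29.2 kcal/mol above the minimum at the product end of the path. The step has a reaction energy of -56.5 kcal/mol in electronic energy between the minima at the two ends of the path at B3LYP-D3(BJ)/def2-SVP in the gas phase.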